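A: Start from the drawings. The reactant `[H]/N=[C:8]1\[C-:7](C)[C@@H:3](C)[NH2+:2]1` holds a four-membered ring of N2, C3, C7 and C8, with a formal positive charge on N2 and a formal negative charge on C7. In the product `[H]/N=[C:8](\[C:7](C)=[CH:3]/C)[NH2:2]` the ring is gone. N2-C3 breaks. C7-C3 rises to a double bond. N2 stays on C8 as a neutral amino group, and no new bond forms. Which other reactions change the same bonds?

B: One bond breaks and the formal charges cancel, as drawn. Before you lean on relatives, say what makes them relatives.

A: Here is the definition, and then the count.

The members of the class share this much: N2-C3 breaks, and C7-C3 and C8-C7 and C8-N2 change their computed bond order (though C8-C7 and C8-N2 are drawn single on both sides here), from one reactant molecule, in the RGD1 data set, computed anew at B3LYP-D3(BJ)/def2-SVP. Nothing else is shared by rule. The numbers of the class are counted over 33 of the reactions of this class from the RGD1 data set that we have computed anew, drawn by lot, each with a path of our own that joins its two ends.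

B: Good. The charges and the methyl groups belong to this reaction, then. Leave the energies for now. How long is the breaking bond at those saddle points?

A: The spread runs from a 10th-percentile N2-C3 length of 1.73 Å at the transition states of the class to a 90th-percentile N2-C3 length of 1.93 Å.

B: And what does that say for our case, before its own saddle point is looked at?

A: Taken for this ring opening, the class card's estimate of 1.83 Å for N2-C3 at the transition state, made without this reaction, came out 0.06 Å too short.

B: So where does the bond stand in the optimised saddle point itself?

A: The reacting atoms form a ring of four there, with N2-C3 measuring 1.89 Å at the transition state. On the position along the path, the transition state is early.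

B: Now the energies. State the convention once, so that I know what is counted from where.

A: Throughout, energies are given in electronic energy at ωB97M-V/def2-TZVP//B3LYP-D3(BJ)/def2-SVP in the gas phase, unless something else is named, and a barrier is counted from the minimum at the reactant end of the path.

B: What is the anchor?

A: The relatives show a median barrier of the class of 10.2 kcal/mol in electronic energy above the minimum at the reactant end of the path. Toward the upper end stands a 90th-percentile barrier of the class of 16.2 kcal/mol.

B: A median is not this reaction's barrier. How does it serve as a forecast for this reaction?

A: For this case, the class card's estimate of 10.2 kcal/mol for the barrier in electronic energy above the minimum at the reactant end of the path at ωB97M-V/def2-TZVP//B3LYP-D3(BJ)/def2-SVP in the gas phase, made without this reaction, came out 6.1 kcal/mol too low.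

B: How good is such a forecast among the relatives themselves?

A: The test among them yields a mean absolute error of 2.7 kcal/mol for the card's own estimate of the barrier in electronic energy (the median of the other members), each member left out in turn. As a count, for 61% of the members the left-out estimate lies within two kcal/mol of the calculated barrier.

B: What about the energy released? The drawings show two formal charges cancelled and a small ring opened.

A: On the side of the relatives there is a median reaction energy of the class of -50.7 kcal/mol in electronic energy. For this ring opening the two minima give a reaction energy of -49.0 kcal/mol in electronic energy between the minima at the two ends of the path at ωB97M-V/def2-TZVP//B3LYP-D3(BJ)/def2-SVP in the gas phase.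

B: And the climb itself, for this reaction alone?

A: The saddle point of this ring opening stands at a barrier of 16.3 kcal/mol in electronic energy above the minimum at the reactant end of the path at ωB97M-V/def2-TZVP//B3LYP-D3(BJ)/def2-SVP in the gas phase.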